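`[Pd+:5](<-[P:2](C(C)(C)C)(C(C)(C)C)C(C)(C)C)([c:3]1cnn(c1-c1c(ccc(c1)NC(=O)Nc1ccc(C(C)C)cc1)OC)C)<-[OH:4][B-:1](O)(O)[c:6]1sccc1`

On both sides of the step, palladium keeps its phosphine and its pyrazole ring, and O4 stays attached to both Pd5 and B1. The step reads `[Pd+:5](<-[P:2](C(C)(C)C)(C(C)(C)C)C(C)(C)C)([c:3]1cnn(c1-c1c(ccc(c1)NC(=O)Nc1ccc(C(C)C)cc1)OC)C)<-[OH:4][B-:1](O)(O)[c:6]1sccc1>>[Pd:5]([c:6]1sccc1)(<-[P:2](C(C)(C)C)(C(C)(C)C)C(C)(C)C)([c:3]1cnn(c1-c1cc(NC(=O)Nc2ccc(C(C)C)cc2)ccc1OC)C)<-[OH:4][B:1](O)O`. The pyrazole ring is attached to Pd5 through C3 and carries a methyl group on nitrogen. On the carbon beside C3 sits a benzene ring bearing a methoxy group and a urea, and the urea leads on to an isopropylphenyl group. The phosphine is tri-tert-butylphosphine, bound through P2. At the start, B1 holds O4, further hydroxyl groups and a thiophene ring, which is attached through C6, the carbon beside the ring sulfur. At the end, B1 holds oxygen atoms alone, and the thiophene ring is the group in motion. What happens here is an aryl transfer from boron to palladium (a transmetalation). The bond Pd5-C6 is completed, and C6-B1 is lost. OrbMol v2 (a neural network potential) provided both geometries and energies. Does the thiophene carbon touch palladium before the transfer begins? The drawing leaves it out, but C6 bridges B1 and Pd5 from the start. Which atoms face each other across the metal? At the transition state C6 stands opposite P2, and O4 opposite C3. How far has the transfer advanced at each point? Pd5-C6 goes from 2.38 Å through 2.13 Å at the saddle point to 2.02 Å. In the first minimum C6-B1 is 1.65 Å, at the saddle point 2.02 Å. The potential imitates ωB97M-V/def2-TZVPD. What happens to the phosphine link as the thiophene ring arrives? Pd5-P2 goes from 2.34 Å in the first minimum to 2.41 Å at the saddle point and to 2.48 Å in the second minimum. The angle P2-Pd5-C6 is 169° at the saddle point and 168° in the second minimum. How does the oxygen link between the two centres respond? B1-O4 passes from 1.53 Å through 1.47 Å at the transition state to 1.39 Å. In the first minimum the angle C6-Pd5-O4 is 68°, at the transition state 77°, in the second minimum 80°. What does the passage cost? Values are gas-phase electronic energy, measured from the starting minimum. The step requires a climb of 8.2 kcal/mol to the saddle point. The path was followed from one starting conformer. The step ends 7.1 kcal/mol below its start, leaving a barrier of 15.3 kcal/mol for the way back. The product keeps O4 on Pd5, with the thiophene ring now on the metal. No further arrangement of the groups round palladium was computed.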